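The ring in which the bonds change has six atoms, and the reaction as drawn shows where they come from: `C1C[C:5](=[CH2:3])[C:6]1=[CH2:1].COC(=O)OC[CH:8]=[O:9]>>COC(=O)OC[C@@H:8]1[CH2:1][C:6]2=[C:5](CC2)[CH2:3][O:9]1`. C1, C6, C5 and C3 belong to the diene `[CH2:1]=[C:6]1CC[C:5]1=[CH2:3]`, whose two methylene ends stand on a four-membered ring. C8 and O9 belong to the heterodienophile `COC(=O)OC[CH:8]=[O:9]`, and C8 carries the side chain with the carbonate group. The step drawn here, read from left to right, is a hetero-Diels-Alder reaction of a diene with a heterodienophile. C1 joins C8 and C3 joins O9, so two bonds form: C1-C8 and C3-O9. C8-O9 drops to a single bond. C1-C6 and C5-C3 each drop to a single bond, and C6-C5 rises to a double bond. The new six-membered ring in `COC(=O)OC[C@@H]1CC2=C(CC2)CO1` shares that double bond with the four-membered ring. The transition state has the exo shape.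

How high is the barrier of this step? And which number deserves that name, when one saddle point can be counted in several kinds of energy and from more than one starting point?

Before any number, the ground rules: energies are given in electronic energy at ωB97M-V/def2-TZVP//B3LYP-D3(BJ)/def2-SVP in the gas phase and a barrier is counted from the separated molecules, unless something else is named. On that footing the step carries a 24.3 kcal/mol barrier at ωB97M-V/def2-TZVP//B3LYP-D3(BJ)/def2-SVP in the gas phase, in electronic energy, above the separated molecules.

Now the kinds of energy, one at a time. Zero-point energy is the energy of vibration that every molecule keeps even at absolute zero. With that term included, the calculation arrives at a 26.5 kcal/mol barrier at ωB97M-V/def2-TZVP//B3LYP-D3(BJ)/def2-SVP in the gas phase, in electronic energy with zero-point energy, above the separated molecules. Enthalpy comes next, with a 25.7 kcal/mol barrier at ωB97M-V/def2-TZVP//B3LYP-D3(BJ)/def2-SVP in the gas phase, in enthalpy, above the separated molecules. The harmonic free energy brings a 39.4 kcal/mol barrier at ωB97M-V/def2-TZVP//B3LYP-D3(BJ)/def2-SVP in the gas phase, in free energy (harmonic, 1 atm), above the separated molecules. Treating the low modes separately gives a 40.2 kcal/mol barrier at ωB97M-V/def2-TZVP//B3LYP-D3(BJ)/def2-SVP in the gas phase, in free energy (low modes after Grimme, 1 atm), above the separated molecules. A change of standard state leaves the harmonic treatment with a 37.5 kcal/mol barrier at ωB97M-V/def2-TZVP//B3LYP-D3(BJ)/def2-SVP in the gas phase, in free energy (harmonic, 1 M), above the separated molecules. The low-mode treatment then stands at a 38.3 kcal/mol barrier at ωB97M-V/def2-TZVP//B3LYP-D3(BJ)/def2-SVP in the gas phase, in free energy (low modes after Grimme, 1 M), above the separated molecules.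

From where should the count begin? Up to here it began at the two molecules apart. The diene and the heterodienophile also form a complex, and that minimum serves as a second zero. The same saddle point then carries a 30.5 kcal/mol barrier at ωB97M-V/def2-TZVP//B3LYP-D3(BJ)/def2-SVP in the gas phase, in electronic energy, above the complex of the two partners. In harmonic free energy, that zero brings a 34.1 kcal/mol barrier at ωB97M-V/def2-TZVP//B3LYP-D3(BJ)/def2-SVP in the gas phase, in free energy (harmonic, 1 M), above the complex of the two partners.

Where does the step lead? The geometry method gives a -15.1 kcal/mol reaction energy at B3LYP-D3(BJ)/def2-SVP in the gas phase, in electronic energy, between the minima at the two ends of the path. The path ends with a -18.9 kcal/mol reaction energy at ωB97M-V/def2-TZVP//B3LYP-D3(BJ)/def2-SVP in the gas phase, in electronic energy, between the minima at the two ends of the path.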